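When `[CH2:7]=[C:5](OC)[O:3][CH2:1]/[CH:8]=[CH:9]/c1ccoc1` rearranges, does it matter to the barrier whether its six reacting atoms pass through a chair or through a boat?

Start with the drawing. C5 carries a methoxy group and a double bond to the methylene carbon C7, and it is tied through O3 to the allylic carbon C1. From C1 the chain runs on to C8, and C8 is double-bonded to C9, which bears a furan ring. Count C1, O3, C5, C7, C9 and C8 and you have the six atoms of the ring at the transition state, closed by the contact between C7 and C9.

Now push the bonds with a pencil. C7-C9 forms. O3-C1 breaks. C5-O3 rises to a double bond, and O3 ends up as the carbonyl oxygen of the methyl ester. C1-C8 rises to a double bond, and C1 ends as the terminal methylene of a vinyl group. C7-C5 drops to a single bond, and C8-C9 drops to a single bond. The methoxy group stays on C5 and the furan ring stays on C9. Nothing is lost: the product holds the same atoms as the reactant, joined differently, with the allyl unit now attached through C9 and no longer through C1.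

C9 starts as an alkene carbon and ends with four different groups: a hydrogen, the furan ring, the vinyl group and the methylene C7 of the ester arm. That makes a stereocentre, but the fork does not decide its configuration. Both paths make and break the very same bonds, and they go by different names, chair and boat. The chair path ends in `C=C[C@H](CC(=O)OC)c1ccoc1`, the boat path in `C=C[C@@H](CC(=O)OC)c1ccoc1`, two drawings that are mirror images of each other. The hand drawn is arbitrary: the reactant is achiral, so each path gives both enantiomers equally.

Bond orders are Wiberg bond orders in the IAO basis, at B3LYP-D3(BJ)/def2-SVP. The open questions are plain. How high is each barrier? Which shape has the lower one? At each transition state, how far have C7-C9 and O3-C1 come, and do the two paths handle those bonds differently?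

Some bookkeeping comes before any result. Energies are given in electronic energy at ωB97M-V/def2-TZVP//B3LYP-D3(BJ)/def2-SVP in the gas phase, unless something else is named, and a barrier is counted from the reactant at its lowest located minimum.

Take the product side of the fork, where the two mirror-image drawings stand. Do the two ends differ in energy? The calculation finds that the reaction energy in electronic energy between the separate, relaxed molecules of the two sides at ωB97M-V/def2-TZVP//B3LYP-D3(BJ)/def2-SVP in the gas phase on the boat path, -32.5 kcal/mol, and that on the chair path, -32.5 kcal/mol, are about the same.

Now the climb. The chair path brings C7 and C9 into bonding range through a six-membered chair, the boat path through a six-membered boat, and in each of them O3-C1 has to go. How high does each climb come out? For the two saddle points, from the boat path to the chair path the barrier in electronic energy above the reactant at its lowest located minimum at ωB97M-V/def2-TZVP//B3LYP-D3(BJ)/def2-SVP in the gas phase goes down by 1.7 kcal/mol, from 27.2 kcal/mol to 25.5 kcal/mol. The chair path is favoured over the boat path, of the paths computed.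

What sets the two transition states apart? One comparison clears the ground: the two paths are about the same in the mean share of their change in bond order that the two forming and breaking bonds have made, the share of its change in bond order that C7-C9 has made and the share of its change in bond order that O3-C1 has made, all at the transition state. Where does each saddle point stand on the road from reactant to product? Here the transition state is early in both paths.

Which bond has moved on further, the breaking one or the forming one? At the chair transition state, O3-C1 is further along than C7-C9, and O3-C1 is further along than C7-C9 at the boat transition state.

How evenly do the bond changes run on each path? A synchronicity value speaks to that, and the synchronicity at the chair transition state, 0.62, is larger than that at the boat transition state, 0.56.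

A last look goes to the method that built the optimised structures, where the barrier in electronic energy above the reactant at its lowest located minimum at B3LYP-D3(BJ)/def2-SVP in the gas phase on the chair path, 20.3 kcal/mol, is lower than that on the boat path, 21.6 kcal/mol.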